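Exam question: which bonds does the step `O=[N+]([O-])/[CH:1]=[CH:2]/[CH:9]=[CH2:6].C[N:7]=[O:3]>>C[N:7]1[C@@H:1]([N+](=O)[O-])[CH:2]=[CH:9][CH2:6][O:3]1` make and unmake, and how does this step stand within its class?

The diene `O=[N+]([O-])/[CH:1]=[CH:2]/[CH:9]=[CH2:6]` carries a nitro group on C1, one end of the four-carbon chain C1, C2, C9, C6, and its other end, C6, is a methylene carbon. The heterodienophile `C[N:7]=[O:3]`, nitrosomethane, carries a methyl group on N7, and O3 is bonded to N7 alone. The product is `C[N:7]1[C@@H:1]([N+](=O)[O-])[CH:2]=[CH:9][CH2:6][O:3]1`. The step drawn here, read from left to right, is a hetero-Diels-Alder reaction of a diene with a heterodienophile.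

In the diene, a double bond joins C1 and C2, another joins C9 and C6, and a single bond links C2 to C9. C1, C2 and C9 each bear one hydrogen, and C6 bears two. The nitro group is drawn with a positive nitrogen and a negative oxygen. Nitrosomethane has a double bond between N7 and O3. On the product side two bonds are new: C1-N7 and C6-O3. C1-C2 drops to a single bond, and so does C9-C6. N7-O3 drops to a single bond as well, and C2-C9 rises to a double bond. The product holds a ring of six atoms: N7, C1, C2, C9, C6 and O3. C1 now bears the nitro group, N7, C2 and one hydrogen, and is drawn as a stereocentre of one definite configuration.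

One set of geometries, optimised at B3LYP-D3(BJ)/def2-SVP, serves both levels; the comparison is of electronic energies in the gas phase; reaction energies are differences between the separate, relaxed molecules of the two sides. This step's reaction energy reads -29.4 kcal/mol at B3LYP/def2-SVP and -35.8 kcal/mol at B3LYP-D3(BJ)/def2-SVP; the shift is -6.4 kcal/mol. Among the 648 steps counted for this class, the median shift is -6.7 kcal/mol and eight of ten fall between -8.3 kcal/mol and -5.1 kcal/mol; this step, one of those counted, lies inside that span. As to a further step of the class, its reaction energy at B3LYP/def2-SVP less 6.7 kcal/mol stands for the one at B3LYP-D3(BJ)/def2-SVP; 1.6 kcal/mol is the margin, as far as that span reaches from the median; what the margin covers is the shift's spread among the counted steps, not the error of either level. Worked on this step, -29.4 kcal/mol less 6.7 kcal/mol makes -36.1 kcal/mol; the calculation at B3LYP-D3(BJ)/def2-SVP has -35.8 kcal/mol; the two values lie 0.3 kcal/mol apart, inside the margin.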